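`COC[CH2:5][OH:9].C/[N:2]=[CH:4]/c1ccncc1`

The hydroxyl oxygen O9 and the hydrogen H5 sit on C5, which also carries a methoxymethyl group. H9 sits on O9. On the other partner, C4 is joined by a double bond to N2. N2 bears a methyl group. C4 bears a pyridine ring, linked through the ring carbon opposite the ring nitrogen. The reaction as drawn is `COC[CH2:5][OH:9].C/[N:2]=[CH:4]/c1ccncc1>>COC[CH:5]=[O:9].C[NH:2][CH2:4]c1ccncc1`. The step drawn here, read from left to right, is an uncatalysed transfer of two hydrogens from an alcohol to an imine. Two bonds form, H5-C4 and H9-N2, and two break, H5-C5 and O9-H9. C5-O9 rises to a double bond, and C4-N2 drops to a single bond.

From these structures the forecaster pictured H9 moving as a proton and H5 moving as a hydride. It reasoned that with no metal or acid to polarize either partner the hydride shift would have to be driven by the proton transfer. The forecaster judged the barrier from that lack of help. The forecaster reasoned that proton motion between oxygen and nitrogen would be easy, whereas the hydride shift to C4 would demand the largest distortion. It expected O9-H9 to change before H5-C4. The path should then show two stages around a single transition state. The forecaster argued that a nearly thermoneutral step should have a central transition state.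

The level is B3LYP-D3(BJ)/def2-SVP in the gas phase, the energies are given in electronic energy and a barrier is counted from the complex of the two partners, unless something else is named. By bond order is meant the Wiberg bond order in the IAO basis, by charge the IAO charge. Along the path, the atoms to follow are H9, on its way from O9 to N2, and H5, on its way from C5 to C4. Once 7% of the stretch of the path in which the bonds change lies behind, the electronic energy at B3LYP-D3(BJ)/def2-SVP in the gas phase has come to 9.2 kcal/mol above the complex of the two partners; H5-C4 measures 1.98 Å (bond order 0.04), H9-N2 measures 1.66 Å (0.14), H5-C5 measures 1.11 Å (0.89), O9-H9 measures 0.99 Å (0.74).

Where does the transition state lie? 50% of the stretch of the path in which the bonds change lies before the transition state. The blind forecast that the transition state would be central holds: early or late is judged here by the bond orders: on average the four forming and breaking bonds have come 53% of their way at the transition state (early under 40%, late over 60%), which makes it central; the place on the way, in per cent of the stretch, is a second measure. How high does the path go at that point? The calculation gives a 35.5 kcal/mol barrier in electronic energy above the complex of the two partners at ωB97M-V/def2-TZVP//B3LYP-D3(BJ)/def2-SVP in the gas phase. Beside it stands a 28.5 kcal/mol barrier in electronic energy above the complex of the two partners at B3LYP-D3(BJ)/def2-SVP in the gas phase. The blind forecast of 36.0 kcal/mol for the barrier in electronic energy above the complex of the two partners at B3LYP-D3(BJ)/def2-SVP in the gas phase lies 7.5 kcal/mol over the calculated value.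

Do O9-H9 and H5-C4 change together or one after the other? The blind forecast that O9-H9 would change before H5-C4 along the path has the numbers leaning in its favour: they put O9-H9 ahead, though not by enough on every measure for a firm call. The forecast that the path would run in two stages does not hold: along the path the bonds change in one stage. At the transition state, O9-H9 is further along than H5-C4. O9-H9 and H9-N2 are about equally far along at the transition state, and H5-C5 and H5-C4 are about equally far along at the transition state.

Next, H5-C5 and O9-H9 are the bonds to look at. Once 99% of the stretch of the path in which the bonds change lies behind, the electronic energy at B3LYP-D3(BJ)/def2-SVP in the gas phase has come to 8.3 kcal/mol above the complex of the two partners; H5-C4 measures 1.12 Å (bond order 0.85), H9-N2 measures 1.02 Å (0.86), H5-C5 measures 1.95 Å (0.05), O9-H9 measures 1.82 Å (0.05). From the point at 99% of that stretch the energy has 9.4 kcal/mol yet to fall to the minimum at the product end of the path. The path closes with a reaction energy of -1.1 kcal/mol in electronic energy between the minima at the two ends of the path at B3LYP-D3(BJ)/def2-SVP in the gas phase.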